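Student: Can you walk me along the path of this azide and alkyne step?

Tutor: Gladly. We begin at the reactant end, where every bond is still as drawn. One partner is `N#CC[N:7]=[N+:2]=[N-:5]`. Its three nitrogens form a chain: N7 carries a methylene group with the cyano group on it, N2 in the middle bears the formal plus charge, and the terminal N5 bears the formal minus charge. The other partner is `COC(OC)[C:9]#[C:4]C`. The two ends of its triple bond C4-C9 differ: C4 carries a methyl group, and C9 carries a carbon with two methoxy groups and one hydrogen.

The step as a whole reads `N#CC[N:7]=[N+:2]=[N-:5].COC(OC)[C:9]#[C:4]C>>COC(OC)[c:9]1[n:5][n:2][n:7](CC#N)[c:4]1C`. As drawn, from left to right, this step is a 1,3-dipolar cycloaddition of an azide to an alkyne.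

Now read the labels across the arrow. Two bonds form, N7-C4 and N5-C9, so N7 ends up on the carbon with the methyl group and N5 on the carbon with the dimethoxymethyl group. The product is `COC(OC)[c:9]1[n:5][n:2][n:7](CC#N)[c:4]1C`. It holds a ring of five atoms. That ring runs from C4 to C9, on to N5, N2 and N7, and back to C4. The cyano group and the two methoxy groups come through the step untouched.

Two conventions go with everything that comes next. For the energies, the level is B3LYP-D3(BJ)/def2-SVP in the gas phase, the energies are given in electronic energy and a barrier is counted from the complex of the two partners, unless something else is named. For the bonds, the bond orders are of Wiberg's kind, in the IAO basis.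

Now look at the pair N7 and C4 and the pair N5 and C9, the atoms that must end up bonded. In the calculation, 25% into the stretch of the path in which the bonds change, the electronic energy at B3LYP-D3(BJ)/def2-SVP in the gas phase stands at 19.3 kcal/mol above the complex of the two partners; N7-C4 is 2.30 Å long (bond order 0.21), N5-C9 is 2.18 Å long (0.26).

Where does the transition state lie? The transition state comes at 28% of the stretch of the path in which the bonds change.

How high does it stand? The calculation gives a 19.4 kcal/mol barrier in electronic energy above the complex of the two partners at B3LYP-D3(BJ)/def2-SVP in the gas phase. Beside it stands a 23.7 kcal/mol barrier in electronic energy above the complex of the two partners at ωB97M-V/def2-TZVP//B3LYP-D3(BJ)/def2-SVP in the gas phase.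

Is this transition state early or late? Early or late is judged here by the bond orders: on average the two forming bonds have come 21% of their way at the transition state (early under 40%, late over 60%), which makes it early; the place on the way, in per cent of the stretch, is a second measure. The path has a single stage.

Look again at N7-C4 and N5-C9, on the other side of the saddle point. 74% into the stretch of the path in which the bonds change, the electronic energy at B3LYP-D3(BJ)/def2-SVP in the gas phase stands at 16.3 kcal/mol below the complex of the two partners; N7-C4 is 1.77 Å long (bond order 0.85), N5-C9 is 1.56 Å long (1.01). The path goes on beyond the point at 74% of that stretch: the energy there is still 51.9 kcal/mol above the minimum at the product end of the path. For the step, the calculation finds a reaction energy that comes to -68.2 kcal/mol in electronic energy between the minima at the two ends of the path at B3LYP-D3(BJ)/def2-SVP in the gas phase.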